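`CC[S:2]([CH2:8][CH3:5])=[N:7]S(=O)(=O)CC(=O)OC`

One bond has to be made, H5-N7, and two have to be broken, H5-C5 and C8-S2, in the reaction `CC[S:2]([CH2:8][CH3:5])=[N:7]S(=O)(=O)CC(=O)OC>>[CH2:5]=[CH2:8].CC[S:2][NH:7]S(=O)(=O)CC(=O)OC`. As drawn, from left to right, this step is a syn elimination of a sulfilimine over five centres, the nitrogen taking the beta hydrogen, giving an alkene and a sulfenamide. The reactant is one neutral molecule built around the sulfur S2, drawn with no formal charges. S2 carries two ethyl groups and has a double bond to N7. One of these ethyl groups is the reacting one: its methylene carbon C8 is bonded to S2, and its methyl carbon C5 bears H5 and two further hydrogens. C5 and C8 are joined by a single bond. N7 has no hydrogen in the reactant, and its one substituent beyond S2 is a sulfonyl group. The sulfur of that group has two oxygens and a methylene carbon, and this methylene carbon is joined to the carbonyl carbon of a methyl ester. Two molecules stand on the product side. One is ethene, in which C5-C8 rises to a double bond. The other is the sulfenamide, in which N7 now bears the former H5 and has a single bond to S2, and S2 is left with one ethyl group and N7 as its two neighbours. Both barriers start from the reactant at its lowest located minimum; B3LYP-D3(BJ)/def2-SVP is the level of geometries, harmonic frequencies and energies alike; the gas is ideal, 1 atm, 298.15 K; in this class one molecule passes through the saddle point. A free energy of activation holds more than the electronic barrier: the changes in zero-point energy and thermal enthalpy, and the entropy change times minus the temperature. This step shows 22.0 kcal/mol as electronic barrier and 19.0 kcal/mol in free energy, hence a correction of -3.0 kcal/mol. Over 95 counted steps of the class: a median correction of -3.6 kcal/mol, -4.2 kcal/mol to -3.1 kcal/mol for four in five; this step's correction lies over that range. The electronic barrier of a further step, lowered by 3.6 kcal/mol, estimates the barrier in free energy; the margin, 0.6 kcal/mol, was enough for at least four in five counted steps. Tried on this step: 22.0 kcal/mol with 3.6 kcal/mol taken off comes to 18.4 kcal/mol; the calculation gives 19.0 kcal/mol: 0.6 kcal/mol off, inside the margin; the margin is the greater distance from the median to an end of the range, so a step past the end nearer the median may still fall inside it. B3LYP-D3(BJ)/def2-SVP puts this step's electronic barrier too low: on the same geometries ωB97M-V/def2-TZVP gives 33.1 kcal/mol.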